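The question is which bonds change in `C[C:3](C(=[OH+])[C:8](F)=[CH2:9])=[CH2:5]>>C[C+:3]1C(O)=[C:8](F)[CH2:9][CH2:5]1`, how far each has come at the transition state, and how high the barrier is.

The reacting atoms are the two methylene ends, C5 and C9. C5 is doubly bonded to C3, which carries a methyl group. C9 is doubly bonded to C8, which carries a fluorine atom. C3 and C8 are both joined to the central carbon, and that carbon is doubly bonded to an oxygen that bears a hydrogen and the formal positive charge.

As drawn, from left to right, this step is a Nazarov cyclisation.

One bond forms, C5-C9. C5-C3 drops to a single bond, and C8-C9 drops to a single bond. The product as drawn holds a five-membered ring. In that ring the formal positive charge stands on C3, and a new carbon-carbon double bond joins C8 to the carbon that now bears the hydroxyl group.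

Three questions are open. How long is the forming bond at the transition state, and how far has it come? What has happened to the two drawn double bonds by then? Do the two methylene ends change in charge as they meet?

The forming bond stands at a C5-C9 distance of 2.26 Å at the transition state, against a C5-C9 distance of 1.54 Å at the product end of the path. For what comes next, the charges are IAO charges and the bond orders are of Wiberg's kind, in the IAO basis. In the calculation, C5-C9 has made 35% of its change in bond order at the transition state, and the saddle point has C5-C9 with a bond order of 0.38. The two drawn double bonds appear as C5-C3 with a bond order of 1.43 and C8-C9 with a bond order of 1.44.

For the methylene ends, the calculation has C5 with a charge of -0.16 e at the reactant end of the path and C9 with a charge of -0.20 e. Beside these stand C5 with a charge of -0.17 e at the transition state and C9 with a charge of -0.22 e.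

Where on the path does this structure lie? The saddle point is early, and along the path the bonds change in one stage.

What remains is the height of the step and where it ends. Here the level is B3LYP-D3(BJ)/def2-SVP in the gas phase and the energies are given in free energy (harmonic, 1 M), unless something else is named; a barrier is counted from the minimum at the reactant end of the path. The calculation gives a 14.0 kcal/mol barrier in free energy (harmonic, 1 M) above the minimum at the reactant end of the path at B3LYP-D3(BJ)/def2-SVP in the gas phase. The step ends with a reaction energy of -20.3 kcal/mol in free energy (harmonic, 1 M) between the minima at the two ends of the path at B3LYP-D3(BJ)/def2-SVP in the gas phase.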